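`CC(=O)OC[C:4](=[CH2:8])[CH-:7][N+:3]#[C:2]C>>CC(=O)OC[C:4]1=[CH:7][N:3]=[C:2](C)[CH2:8]1`

`C[C:2]#[N+:3][CH-:7][C:4](Oc1ccccc1)=[CH2:8]>>C[C:2]1=[N:3][CH:7]=[C:4](Oc2ccccc2)[CH2:8]1`

The pair shown is made of two reactions of a single class: each time, from left to right as drawn, a 1,5-electrocyclisation of a C-vinyl nitrile ylide.

The single change between the two structures is the group on C4: an acetoxymethyl group in the acetoxymethyl member, a phenoxy group in the phenoxy member. On the left-hand side of each reaction stands an open chain in which C2 is triply bonded to N3, N3 carries a positive formal charge, C7 carries a negative one, and C4 is doubly bonded to the terminal methylene carbon C8. On the right-hand side stands a five-membered ring with one nitrogen atom in it. The bond that the right-hand side has and the left-hand side has not is C2-C8, which closes this ring; no bond breaks. C2-N3 drops to a double bond, C4-C8 drops to a single bond, and C7-C4 rises to a double bond, and both formal charges are gone. In both members the group stands on C4 on each side of the reaction, so it sits on an atom whose bonds change, and that atom is next to C8, one end of the new bond. In the acetoxymethyl member a methylene carbon links C4 to the ester oxygen; in the phenoxy member an oxygen atom bonded to C4 carries the phenyl ring.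

Reactants and products keep the structures optimised at B3LYP-D3(BJ)/def2-SVP, at whichever level their energy is computed; for both members the reaction energy is taken between the reactant and the product, each at its lowest located minimum, right-hand side less left-hand side; what is compared throughout is the electronic reaction energy in the gas phase; lower means further towards the negative; at 1.0 kcal/mol or less apart, two reaction energies are too close to call.

For the reaction energy at B3LYP/def2-SVP the calculation returns -40.2 kcal/mol for the acetoxymethyl member and -38.0 kcal/mol for the phenoxy member; the two differ by 2.2 kcal/mol, with the acetoxymethyl member the lower.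

The acetoxymethyl member's reaction energy at B3LYP-D3(BJ)/def2-SVP amounts to -39.4 kcal/mol, the phenoxy member's to -38.9 kcal/mol; with a difference of 0.5 kcal/mol no lower member is named.

The difference, the phenoxy member's reaction energy less the acetoxymethyl member's, is what a formal exchange would cost or give: the phenoxy member's reaction forwards together with the acetoxymethyl member's backwards.

The shifts from B3LYP/def2-SVP to B3LYP-D3(BJ)/def2-SVP are +0.8 kcal/mol (the acetoxymethyl member) and -0.9 kcal/mol (the phenoxy member): the difference goes from +2.2 kcal/mol to +0.5 kcal/mol, a change of 1.7 kcal/mol.

Within the class (121 counted pairs from 108 reactions), a reaction energy shifts by 0.9 kcal/mol in the median, a difference by 0.5 kcal/mol (sizes only); eight in ten differences change by 0.9 kcal/mol at most; ranking is possible at B3LYP/def2-SVP for 87 pairs: at B3LYP-D3(BJ)/def2-SVP the ranking comes out the same in 78, opposite in none, too close to call in 9; this pair is one of the pairs counted for the class.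

In the case of one more pair from this class, estimate the difference at B3LYP-D3(BJ)/def2-SVP by the one at B3LYP/def2-SVP; eight times out of ten the two lie within 0.9 kcal/mol; the lower member stays the lower in 78 of 87 pairs that can be ranked; for a single reaction energy the median shift is 0.9 kcal/mol: above a difference's 0.5 kcal/mol, yet under twice that; what is measured is the change of level, not the error of either level.

This pair: a change of 1.7 kcal/mol in the difference, outside the 0.9 kcal/mol that covers eight pairs in ten; and a ranking is possible at B3LYP/def2-SVP (the acetoxymethyl member lower) but not at B3LYP-D3(BJ)/def2-SVP.

How often such an estimate holds was counted on some computed cases of the class; for further cases it may hold less often.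

B3LYP-D3(BJ)/def2-SVP puts the reaction energies too high: on the same geometries ωB97M-V/def2-TZVP gives -49.3 kcal/mol for the acetoxymethyl member and -47.1 kcal/mol for the phenoxy member. By those values the acetoxymethyl member has the lower reaction energy.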